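Which bonds change in this step, and how high is its barrier: `C/[N:5]=[N+:3](\C)[N-:9]c1c(F)c(F)c(F)c(F)c1F.FC(F)(F)[C:4]#[CH:6]>>C[N:5]1[N:3](C)[N:9](c2c(F)c(F)c(F)c(F)c2F)[C:4](C(F)(F)F)=[CH:6]1`?

Two bonds have to be made, N5-C6 and N9-C4, and as drawn N5-N3 drops to a single bond while C6-C4 drops to a double bond. The step drawn here, read from left to right, is a 1,3-dipolar cycloaddition of an azimine to an alkyne. Nothing in the drawing has to be broken outright: each atom that takes part stays joined to its old neighbours.

Look at the azimine. It holds an open chain of three nitrogen atoms, N5, N3 and N9. N5 carries a methyl group and is doubly bonded to N3. N3 carries the second methyl group and the formal positive charge. N9 is singly bonded to N3, carries the formal negative charge and bears a pentafluorophenyl group, a benzene ring with fluorine on all five free positions. The alkyne has two triply bonded carbon atoms. C4 bears the trifluoromethyl group, and C6 is the terminal carbon and bears one hydrogen.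

The two ends of the nitrogen chain meet the two alkyne carbons like this: the methyl-bearing end N5 bonds to the hydrogen-bearing C6, and the aryl-bearing end N9 bonds to C4, the carbon with the trifluoromethyl group. N3, the middle of the chain, takes no new bond and keeps its methyl group. At the saddle point the reacting atoms form a ring of five atoms.

What is new in the product is a five-membered ring of three nitrogen atoms and two carbon atoms, closed by N5-C6 and N9-C4, with a double bond between C4 and C6 and no formal charge on any atom.

Counted from the separated molecules: electronic energies, gas phase, geometries from B3LYP-D3(BJ)/def2-SVP throughout. The barrier of this step: 8.4 kcal/mol at B3LYP-D3(BJ)/def2-SVP; 14.7 kcal/mol at B3LYP-D3(BJ)/def2-TZVP; the move, +6.3 kcal/mol. For that change the class's median is +5.2 kcal/mol over 255 steps computed alike; eight of ten lie between +3.7 kcal/mol and +6.3 kcal/mol; this step lies at the upper edge of that span. Add the class's median to a barrier at B3LYP-D3(BJ)/def2-SVP: in eight of ten or more of these steps the sum lay within 1.5 kcal/mol of the barrier at B3LYP-D3(BJ)/def2-TZVP; on a next step of the class allow for as much. Tried on this step: 13.6 kcal/mol expected, 14.7 kcal/mol found at B3LYP-D3(BJ)/def2-TZVP: off by 1.1 kcal/mol, inside the allowance.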